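The opening thought on seeing this reaction goes to the cyano group: `C[N:9]([C:1]#N)[CH2:8][N:2](C)C>>C[N:9]=[CH2:8].C[N:2](C)[C:1]#N`. On the left, C8 is the carbon between the two nitrogens. N9 carries a methyl group and the cyano group, joined through C1, and N2 carries two methyl groups. The right side holds two separate molecules: one has C8 doubly bonded to N9, and the other has C1 sitting on N2. So N2-C1 forms, N9-C1 and C8-N2 break, and C8-N9 rises to a double bond. The reacting atoms are N9, C8, N2 and C1, and the transition state holds them in a ring of four atoms.

The forecaster reasoned that the cyano group moves from one nitrogen to the other across C8. The forecaster pictured the lone pair of N2 reaching C1 as the two other bonds let go. It expected so tight a ring to cost a good deal of energy at the transition state. It reasoned that C1 would be only a modest target for attack, since the nitrogen attached to it should donate into it. It also thought that N2 should be a strong nucleophile. The forecaster judged that N9 should leave readily, ending up in an imine. The cyano group was thought to be a good migrating group, able to pass through a near-linear arrangement with small reorganization. The forecaster reasoned that these costs and helps should settle the height of the barrier. It thought the products should be a little less stable than the reactant. The forecaster concluded that the transition state should be central between reactant and product. It expected N2-C1 to be still long at that point and N9-C1 to be clearly stretched.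

Now for the calculation. Unless something else is named, an energy here is an electronic energy at ωB97M-V/def2-TZVP on geometries from B3LYP-D3(BJ)/def2-SVP in the gas phase, and a barrier is counted from the minimum at the reactant end of the path. The calculation puts the climb for this shift at a barrier of 71.2 kcal/mol in electronic energy above the minimum at the reactant end of the path at ωB97M-V/def2-TZVP//B3LYP-D3(BJ)/def2-SVP in the gas phase. The blind forecast of 38.0 kcal/mol for the barrier in electronic energy above the minimum at the reactant end of the path at ωB97M-V/def2-TZVP//B3LYP-D3(BJ)/def2-SVP in the gas phase lies 33.2 kcal/mol under the calculated value.

The geometry comes next. The new bond ends up with N2-C1 measuring 1.33 Å at the product end of the path. The optimised transition state has N2-C1 measuring 1.50 Å at the transition state. The forecast of 2.05 Å for N2-C1 is 0.55 Å longer than the calculated value.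

The cyano group starts out with N9-C1 measuring 1.33 Å at the reactant end of the path. In the transition state the same link appears with N9-C1 measuring 1.59 Å at the transition state. The forecast of 1.88 Å for N9-C1 is 0.29 Å longer than the calculated value.

That leaves the link from the central carbon to the dimethylamino nitrogen. The starting structure has C8-N2 measuring 1.43 Å at the reactant end of the path, and the transition state has C8-N2 measuring 2.05 Å at the transition state. This structure is a true saddle point, with a single imaginary frequency of 422i cm-1. Of the stretching of the three forming and breaking bonds in the imaginary mode, C8-N2 makes up 72%. Of the stretching of the three forming and breaking bonds in the imaginary mode, N9-C1 makes up 22%. Of the stretching of the three forming and breaking bonds in the imaginary mode, N2-C1 makes up 6%.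

Bond orders and charges give a second view of the same structure. Charges are IAO charges and bond orders are Wiberg bond orders in the IAO basis, at B3LYP-D3(BJ)/def2-SVP. In the transition state the two links to the cyano carbon carry a bond order of 0.84 for N2-C1 at the transition state and a bond order of 0.70 for N9-C1. The two links to the central carbon carry a bond order of 0.44 for C8-N2 and a bond order of 1.33 for C8-N9. Among the charges stand -0.23 e on N2 at the reactant end of the path and -0.13 e on N2 at the transition state. The cyano carbon has 0.18 e on C1 at the reactant end of the path and 0.19 e on C1 at the transition state.

Now the progress of each bond. N2-C1 has covered 70% of the way to its product bond order. N9-C1 has covered 42% of the way to its product bond order. C8-N2 has covered 58% of the way to its product bond order. Taking the three bonds as a group, on average the three forming and breaking bonds stand at 57% of their change in bond order. As for where the transition state stands between the two ends of the path, the blind forecast that the transition state would be central holds: this is a central transition state.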